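In the six-membered ring of `COC(=O)[C:7]1=[C:3]([Si](C)(C)C)[CH2:8][N:9]=[N:2][CH2:6]1`, C7 bears the ester group and C3 bears the trimethylsilyl group, and these two carbons are joined by the ring's carbon-carbon double bond. Each of them has a methylene neighbour: C6 stands next to C7, and C8 stands next to C3. C6 is bonded to N2 and C8 to N9, and the two nitrogen atoms are joined by a double bond. The ester and trimethylsilyl groups thus stand one atom away from the carbons bonded to nitrogen.

What happens to this ring? The step as drawn is `COC(=O)[C:7]1=[C:3]([Si](C)(C)C)[CH2:8][N:9]=[N:2][CH2:6]1>>COC(=O)[C:7]([C:3]([Si](C)(C)C)=[CH2:8])=[CH2:6].[N:9]#[N:2]`. The step drawn here, read from left to right, is a retro-Diels-Alder loss of dinitrogen from a 3,6-dihydropyridazine to a diene. The bonds C8-N9 and C6-N2 break, and N2-N9 ends as the triple bond of dinitrogen. In the diene, C8-C3 rises to a double bond, C7-C6 rises to a double bond, and C3-C7 drops to a single bond.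

The saddle point of this step and the minima on both sides were optimised at B3LYP-D3(BJ)/def2-SVP, and every other level in this text is a single point on those structures. How high does the saddle point stand at the level of the optimisation, and what separates the two sides? Energies are given in electronic energy at B3LYP-D3(BJ)/def2-SVP in the gas phase, unless something else is named, and a barrier is counted from the reactant at its lowest located minimum. The calculation finds a 10.6 kcal/mol barrier in electronic energy above the reactant at its lowest located minimum at B3LYP-D3(BJ)/def2-SVP in the gas phase. Between reactant and products lies a reaction energy of -25.9 kcal/mol in electronic energy between the separate, relaxed molecules of the two sides at B3LYP-D3(BJ)/def2-SVP in the gas phase.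

What does the first of these single points give? It yields a 13.1 kcal/mol barrier in electronic energy above the reactant at its lowest located minimum at PBE0-D3(BJ)/def2-TZVP//B3LYP-D3(BJ)/def2-SVP in the gas phase. For the two sides it yields a reaction energy of -22.4 kcal/mol in electronic energy between the separate, relaxed molecules of the two sides at PBE0-D3(BJ)/def2-TZVP//B3LYP-D3(BJ)/def2-SVP in the gas phase. As for the shift, in electronic energy in the gas phase, the change from B3LYP-D3(BJ)/def2-SVP to PBE0-D3(BJ)/def2-TZVP//B3LYP-D3(BJ)/def2-SVP raises the barrier, counted from the reactant at its lowest located minimum, by 2.5 kcal/mol.

And what does the second single point give? Here the saddle point comes out with a 16.4 kcal/mol barrier in electronic energy above the reactant at its lowest located minimum at ωB97X-D/def2-SVP//B3LYP-D3(BJ)/def2-SVP in the gas phase. Reactant and products are separated by a reaction energy of -24.6 kcal/mol in electronic energy between the separate, relaxed molecules of the two sides at ωB97X-D/def2-SVP//B3LYP-D3(BJ)/def2-SVP in the gas phase. As for the shift at this last single point, in electronic energy in the gas phase, the change from B3LYP-D3(BJ)/def2-SVP to ωB97X-D/def2-SVP//B3LYP-D3(BJ)/def2-SVP raises the barrier, counted from the reactant at its lowest located minimum, by 5.9 kcal/mol. Outside that comparison, ωB97M-V/def2-TZVP, which benchmarks usually find more accurate, gives this step a reaction energy of -32.6 kcal/mol on the same geometries.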